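The reactant `CC[CH2:1][C:5]1([S@@:3](C)=[O:4])CCC1` holds its reacting atoms side by side. C5 is a member of a four-membered ring and bears S3, and S3 holds a methyl group and O4. Next to C5 stands C1, a methylene carbon of a propyl chain, which bears H1 and an ethyl group.

The step as drawn is `CC[CH2:1][C:5]1([S@@:3](C)=[O:4])CCC1>>CC[CH:1]=[C:5]1CCC1.C[S:3][OH:4]`. Reading across the arrow, the C5-S3 bond breaks, the H1-C1 bond breaks and the H1-O4 bond forms. S3-O4 drops to a single bond, C1-C5 rises to a double bond, and that double bond leaves the four-membered ring intact, now with an alkene at C5. H1 ends up on O4 of the small product `CSO`. As drawn, from left to right, this step is a sulfoxide syn elimination.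

How high is the path over the saddle point, and how far apart in energy do the two sides lie? Each answer exists only at some named level. The saddle point and the minima on both sides were optimised at B3LYP-D3(BJ)/def2-SVP, and every other level in this text is a single point on those geometries. Here the level is B3LYP-D3(BJ)/def2-SVP in the gas phase, energies are told in electronic energy and a barrier is measured from the reactant at its lowest located minimum, save where something else is named. The climb to the saddle point comes out as a barrier of 26.2 kcal/mol in electronic energy above the reactant at its lowest located minimum at B3LYP-D3(BJ)/def2-SVP in the gas phase. The step as a whole carries a 15.1 kcal/mol reaction energy in electronic energy between the separate, relaxed molecules of the two sides at B3LYP-D3(BJ)/def2-SVP in the gas phase.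

How far do these two numbers differ once the energies on those structures are taken at another level? The first candidate is B3LYP/6-31G(d), and the geometries stay untouched. The climb comes out as a barrier of 28.1 kcal/mol in electronic energy above the reactant at its lowest located minimum at B3LYP/6-31G(d)//B3LYP-D3(BJ)/def2-SVP in the gas phase. The step as a whole carries an 8.6 kcal/mol reaction energy in electronic energy between the separate, relaxed molecules of the two sides at B3LYP/6-31G(d)//B3LYP-D3(BJ)/def2-SVP in the gas phase. As a shift, from B3LYP-D3(BJ)/def2-SVP to B3LYP/6-31G(d)//B3LYP-D3(BJ)/def2-SVP the barrier, counted from the reactant at its lowest located minimum, rises by 1.9 kcal/mol; both barriers are in electronic energy in the gas phase.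

What does a change of functional give, with the basis set of the geometry level kept? That question goes to ωB97X-D/def2-SVP. The path over the saddle point carries a barrier of 31.8 kcal/mol in electronic energy above the reactant at its lowest located minimum at ωB97X-D/def2-SVP//B3LYP-D3(BJ)/def2-SVP in the gas phase. For the two sides the calculation has a 15.2 kcal/mol reaction energy in electronic energy between the separate, relaxed molecules of the two sides at ωB97X-D/def2-SVP//B3LYP-D3(BJ)/def2-SVP in the gas phase. As a shift, from B3LYP-D3(BJ)/def2-SVP to ωB97X-D/def2-SVP//B3LYP-D3(BJ)/def2-SVP the barrier, counted from the reactant at its lowest located minimum, rises by 5.6 kcal/mol; both barriers are in electronic energy in the gas phase.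

Two levels remain, each with a basis set of its own, and the question stays the same for both. Take ωB97X-D/6-311+G(d,p) next. The climb here is a barrier of 33.5 kcal/mol in electronic energy above the reactant at its lowest located minimum at ωB97X-D/6-311+G(d,p)//B3LYP-D3(BJ)/def2-SVP in the gas phase. The two sides stand at a 14.3 kcal/mol reaction energy in electronic energy between the separate, relaxed molecules of the two sides at ωB97X-D/6-311+G(d,p)//B3LYP-D3(BJ)/def2-SVP in the gas phase. Set beside the geometry's own level, from B3LYP-D3(BJ)/def2-SVP to ωB97X-D/6-311+G(d,p)//B3LYP-D3(BJ)/def2-SVP the barrier, counted from the reactant at its lowest located minimum, rises by 7.3 kcal/mol; both barriers are in electronic energy in the gas phase.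

For the last of the two, the saddle point stands at a barrier of 38.3 kcal/mol in electronic energy above the reactant at its lowest located minimum at ωB97X-D/def2-TZVP//B3LYP-D3(BJ)/def2-SVP in the gas phase. The two sides stand at a 21.2 kcal/mol reaction energy in electronic energy between the separate, relaxed molecules of the two sides at ωB97X-D/def2-TZVP//B3LYP-D3(BJ)/def2-SVP in the gas phase. Set beside the geometry's own level, from B3LYP-D3(BJ)/def2-SVP to ωB97X-D/def2-TZVP//B3LYP-D3(BJ)/def2-SVP the barrier, counted from the reactant at its lowest located minimum, rises by 12.1 kcal/mol; both barriers are in electronic energy in the gas phase.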